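I start with what the forecaster had: the structures, the bonds that change, the level and the medium. It had no number from the calculation. Here is the step as drawn: `C[C:8]1(C)[S:5][CH:4]=[CH:2][CH:3]=[C:1]1c1ccccc1Cl>>C[C:8](C)=[C:1](c1ccccc1Cl)/[CH:3]=[CH:2]\[CH:4]=[S:5]`.

I read the left side. The ring has six atoms: S5, C4, C2, C3, C1 and C8. S5 is bonded to C4 and C8. Double bonds join C4 to C2 and C3 to C1. C8 carries two methyl groups. C1 carries the chlorophenyl group. On the right the ring is gone, and the chain runs C8, C1, C3, C2, C4, S5.

The step drawn here, read from left to right, is a six-electron ring opening of a 2H-thiopyran, in which the bond from sulfur to the saturated ring carbon breaks, to an open-chain thiocarbonyl compound with a cis middle double bond.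

So S5-C8 breaks. C8-C1 rises to a double bond. C3-C2 rises to a double bond. S5-C4 rises to a double bond. C1-C3 drops to a single bond. C2-C4 drops to a single bond.

Now I follow the forecaster. It reasoned that a carbon-sulfur π bond would be weak beside the single bond it replaces. It expected the open form to lie above the ring. That cost should push the transition state toward the product side, so the forecaster guessed a late transition state. The forecaster reasoned that the sulfur-carbon bond was long and soft. It expected a strong stretch of S5-C8 at the transition state, and it guessed a length for it. The methyl groups should help as that bond stretched. The chlorophenyl group should stabilise the forming double bond at C1. The forecaster concluded that these groups would ease a demanding thermal opening, and it guessed a barrier from there.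

Now to the geometry. The calculation locates a saddle point with a single imaginary frequency of 191i cm-1. I take S5-C8 as my measure. The ring starts with an S5-C8 distance of 1.87 Å at the reactant end of the path, and the saddle point has an S5-C8 distance of 2.69 Å at the transition state. The forecast of 2.35 Å for S5-C8 came out 0.34 Å too short.

Distance alone is one view. I want bond orders too. By bond order is meant the Wiberg bond order in the IAO basis, by charge the IAO charge, at B3LYP-D3(BJ)/def2-SVP. At the saddle point I read a bond order of 0.25 for S5-C8 at the transition state. S5-C8 has made 76% of its change in bond order.

Now the bonds around it. I take the ones drawn double on the right: a bond order of 1.44 for C8-C1, a bond order of 1.47 for C3-C2 and a bond order of 1.57 for S5-C4. Then come a bond order of 1.31 for C1-C3 and a bond order of 1.35 for C2-C4.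

Where on the path does the saddle point stand? The blind forecast that the transition state would be late holds: the transition state is late. Along the path the bonds change in one stage.

Energies are next, and I fix the convention for them. Unless something else is named, an energy here is an electronic energy at ωB97M-V/def2-TZVP on geometries from B3LYP-D3(BJ)/def2-SVP in the gas phase and a barrier is counted from the minimum at the reactant end of the path. I begin with the two ends of the path. The open form sits at a reaction energy of 22.7 kcal/mol at ωB97M-V/def2-TZVP//B3LYP-D3(BJ)/def2-SVP in the gas phase, in electronic energy, between the minima at the two ends of the path.

I check the medium before the height of the climb. Going from the gas phase to the SMD (solvation model based on density) continuum model of acetonitrile at B3LYP-D3(BJ)/def2-SVP, in electronic energy, moves the barrier, counted from the reactant at its lowest located minimum, by 0.1 kcal/mol: the two values count as about the same. The other end of the polarity scale comes next. Going from the gas phase to the SMD (solvation model based on density) continuum model of toluene at B3LYP-D3(BJ)/def2-SVP, in electronic energy, moves the barrier, counted from the reactant at its lowest located minimum, by 0.4 kcal/mol: the two values count as about the same.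

Now the height itself, level by level. With the saddle point and the minima on both sides kept as optimised at B3LYP-D3(BJ)/def2-SVP, the barrier in electronic energy above the minimum at the reactant end of the path in the gas phase comes to 21.3 kcal/mol at B3LYP-D3(BJ)/def2-SVP, 27.0 kcal/mol at M06-2X/6-311+G(d,p), 26.4 kcal/mol at PBE0-D3(BJ)/def2-TZVP, 26.5 kcal/mol at ωB97X-D/6-311+G(d,p) and 29.3 kcal/mol at ωB97M-V/def2-TZVP. The blind forecast of 28.0 kcal/mol for the barrier in electronic energy above the minimum at the reactant end of the path at ωB97M-V/def2-TZVP//B3LYP-D3(BJ)/def2-SVP in the gas phase came out 1.3 kcal/mol too low, which counts as a hit.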